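Start with what sits where in `O=CC/[C:6]([CH2:4]C=O)=[O+:7]/[O-:1]>>O=CC/[C:6](=[CH:4]/C=O)[O:7][OH:1]`. C6 is the central carbon of the carbonyl oxide, double-bonded to O7, and O7 carries the end oxygen O1. O7 bears a formal positive charge and O1 a formal negative one. C4 is a methylene carbon on C6, and it holds H4 and a formyl group. The other substituent on C6 is a methylene with an aldehyde at its end. Comparing the two sides of the drawing, H4-O1 forms and H4-C4 breaks, while C4-C6 rises to a double bond and C6-O7 drops to a single bond.

The step drawn here, read from left to right, is a 1,4-shift of a hydrogen from the syn alkyl group of a carbonyl oxide to its end oxygen.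

The forecaster reasoned that a hydrogen next to a carbonyl should come off more easily than a plain alkyl hydrogen. It pictured negative and radical character developing on C4 at the transition state. That character should spread into the formyl group. The forecaster concluded that the barrier should be trimmed against a simple alkyl case.

For the other end of the step, the forecaster argued that a zwitterionic oxygen-oxygen unit would become a neutral peroxide. It reasoned that a strong oxygen-hydrogen bond would be made at the cost of a carbon-hydrogen bond. The new double bond should be conjugated with the aldehyde. The forecaster inferred that this would add driving force beyond the simple alkyl case.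

The saddle point in question is the one with the formyl group on C4 turned s-trans to the forming C4-C6 double bond. To put a height on it, I fix the convention: unless something else is named, an energy here is an electronic energy at ωB97M-V/def2-TZVP on geometries from B3LYP-D3(BJ)/def2-SVP in the gas phase, and a barrier is counted from the reactant at its lowest located minimum. The climb comes out as a 16.1 kcal/mol barrier in electronic energy above the reactant at its lowest located minimum at ωB97M-V/def2-TZVP//B3LYP-D3(BJ)/def2-SVP in the gas phase.

The blind forecast of 14.0 kcal/mol for the barrier in electronic energy above the reactant at its lowest located minimum at ωB97M-V/def2-TZVP//B3LYP-D3(BJ)/def2-SVP in the gas phase came out 2.1 kcal/mol too low.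

Next question: from where is the climb counted? Moving the start of the count gives a 13.1 kcal/mol barrier in electronic energy above the minimum at the reactant end of the path at ωB97M-V/def2-TZVP//B3LYP-D3(BJ)/def2-SVP in the gas phase.

Now keep the structures and vary the method. On the geometries optimised at B3LYP-D3(BJ)/def2-SVP, the saddle point's and those of the minima on both sides, the barrier in electronic energy above the reactant at its lowest located minimum in the gas phase comes to 14.6 kcal/mol at B3LYP-D3(BJ)/def2-SVP, 16.0 kcal/mol at B3LYP-D3(BJ)/def2-TZVP, 14.0 kcal/mol at PBE0-D3(BJ)/def2-TZVP and 16.1 kcal/mol at ωB97M-V/def2-TZVP.

Two shifts are worth noting for later. Set against B3LYP-D3(BJ)/def2-SVP, B3LYP-D3(BJ)/def2-TZVP//B3LYP-D3(BJ)/def2-SVP raises the barrier, counted from the reactant at its lowest located minimum, by 1.4 kcal/mol, both in electronic energy in the gas phase. Set against B3LYP-D3(BJ)/def2-SVP, PBE0-D3(BJ)/def2-TZVP//B3LYP-D3(BJ)/def2-SVP moves the barrier, counted from the reactant at its lowest located minimum, by 0.6 kcal/mol, which counts as about the same, both in electronic energy in the gas phase.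

Last, where the step leads. The path ends with a reaction energy in electronic energy between the minima at the two ends of the path at ωB97M-V/def2-TZVP//B3LYP-D3(BJ)/def2-SVP in the gas phase that comes to -23.0 kcal/mol. The calculation also has a reaction energy in electronic energy between the minima at the two ends of the path at B3LYP-D3(BJ)/def2-SVP in the gas phase that comes to -21.6 kcal/mol. The step further carries a reaction energy in electronic energy between the separate, relaxed molecules of the two sides at ωB97M-V/def2-TZVP//B3LYP-D3(BJ)/def2-SVP in the gas phase that comes to -24.6 kcal/mol.

The blind forecast of -23.0 kcal/mol for the reaction energy in electronic energy between the separate, relaxed molecules of the two sides at ωB97M-V/def2-TZVP//B3LYP-D3(BJ)/def2-SVP in the gas phase came out 1.6 kcal/mol too high, which counts as a hit.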